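`CC(=O)/[CH:1]=[N+:5](/C)[O-:6].OC[C:3]#[CH:9]>>CC(=O)[C@H:1]1[N:5](C)[O:6][CH:9]=[C:3]1CO`

`CC(=O)/[CH:1]=[N+:5](/C)[O-:6].CO[C:3]#[CH:9]>>CO[C:3]1=[CH:9][O:6][N:5](C)[C@@H:1]1C(C)=O`

The two reactions drawn here belong to one class: read from left to right, each is a 1,3-dipolar cycloaddition of a nitrone to an alkyne.

Common to the hydroxymethyl member and the methoxy member is the nitrone. In it, C1 is doubly bonded to N5 and carries an acetyl group and one hydrogen; N5 bears a methyl group and a formal positive charge; O6, singly bonded to N5, bears the formal negative charge. In each reaction this molecule meets a terminal alkyne, whose triple bond joins C3 to C9, with a hydrogen on C9. Two new bonds form in both, C1-C3 and O6-C9, and they close a ring of five atoms: C1, C3, C9, O6 and N5. As drawn, C1-N5 drops to a single bond, the triple bond C3-C9 ends as a double bond, and no connection between atoms is lost. The one group that is changed stands directly on C3, an atom that gains a bond in the reaction: the hydroxymethyl member has a hydroxymethyl group there, joined through its carbon, and the methoxy member has a methoxy group, joined through its oxygen. Each product is a neutral ring with the acetyl group on C1, the methyl group on N5, a hydrogen on C9 and the changed group on C3.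

Which barrier is the lower is said only for gaps over 1.0 kcal/mol; for either member a barrier is the height above the separated molecules; the geometries come from B3LYP-D3(BJ)/def2-SVP for both levels; all barriers here are electronic energies in the gas phase. The hydroxymethyl member comes to a barrier of 7.0 kcal/mol at B3LYP-D3(BJ)/def2-SVP, the methoxy member to one of 9.9 kcal/mol: the hydroxymethyl member has the lower barrier, by 2.9 kcal/mol. For the hydroxymethyl member the barrier at B3LYP-D3(BJ)/def2-TZVP is 11.7 kcal/mol, for the methoxy member it is 14.2 kcal/mol; the hydroxymethyl member's is the lower by 2.5 kcal/mol. The barriers move by +4.7 kcal/mol for the hydroxymethyl member and by +4.3 kcal/mol for the methoxy member between B3LYP-D3(BJ)/def2-SVP and B3LYP-D3(BJ)/def2-TZVP; the methoxy member's barrier less the hydroxymethyl member's makes a gap of +2.9 kcal/mol before the change and of +2.5 kcal/mol after, a move of 0.4 kcal/mol. For the 334 pairs counted in this class, which 339 reactions make up, barriers move by 4.8 kcal/mol in the median, gaps by 0.4 kcal/mol, each taken without its sign; in eight of ten pairs the gap moves by 0.9 kcal/mol at most; 224 of the pairs have a gap that is called at B3LYP-D3(BJ)/def2-SVP: at B3LYP-D3(BJ)/def2-TZVP the order is kept in 201 of these, turned round in none and too close to call in 23; this pair is one of those counted. For a further pair of this class, the gap at B3LYP-D3(BJ)/def2-TZVP is estimated as the gap at B3LYP-D3(BJ)/def2-SVP, plus or minus 0.9 kcal/mol in eight cases of ten; a barrier by itself moves by 4.8 kcal/mol in the median, at least twice as far as a gap (0.4 kcal/mol); none of these numbers says how accurate either level is. Worked on this pair: a move of 0.4 kcal/mol, within the allowance of 0.9 kcal/mol; and the order stands: the lower barrier is the hydroxymethyl member's at B3LYP-D3(BJ)/def2-SVP and at B3LYP-D3(BJ)/def2-TZVP.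

How often such an estimate holds was counted on some computed cases of the class; for further cases it may hold less often.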